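Which bonds have to be made and broken in `CCC[CH2:8][OH:3].C[N:4]=[CH2:2]>>CCC[CH:8]=[O:3].C[NH:4][CH3:2]`? As drawn, from left to right, this step is an uncatalysed transfer of two hydrogens from an alcohol to an imine. You have to make H8-C2 and H3-N4, and you have to break H8-C8 and O3-H3. Where do these atoms sit at the start? In the alcohol, butanol, C8 carries a propyl chain, O3 and two hydrogens, one of them H8, and H3 sits on O3. In the imine, N4 is double-bonded to C2; N4 bears a methyl group, and C2 is a methylene end. Where does each hydrogen end up? H8 passes from C8 to C2, and H3 passes from O3 to N4. And the heavy atoms? C8-O3 rises to a double bond, giving butanal. C2-N4 drops to a single bond, giving dimethylamine, in which C2 is now a methyl group and N4 bears the former H3.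

The structures are the gas-phase ones throughout, and a solvent model is laid on them in single-point calculations; as its zero a barrier has the separated molecules; all barriers rest on electronic energies from B3LYP-D3(BJ)/def2-SVP. The barrier of this step is 18.2 kcal/mol in the gas phase, 18.9 kcal/mol in a conductor-like polarizable continuum model of toluene; that makes a shift of +0.7 kcal/mol. Among the steps counted for the class, 167 in all, eight of ten shifts lie from +0.4 kcal/mol to +1.1 kcal/mol, around a median of +0.8 kcal/mol; this step belongs to those counted and lies within that span. As for a further step of this class, the barrier in the conductor-like model of toluene is estimated as the one in the gas phase plus 0.8 kcal/mol; the margin on that is 0.4 kcal/mol, the farthest that the span runs from its median; such a margin leaves the continuum model's own error aside. On the present step 18.2 kcal/mol plus 0.8 kcal/mol comes out at 19.0 kcal/mol; the calculation in the conductor-like model of toluene gives 18.9 kcal/mol, and that leaves 0.1 kcal/mol, inside the margin; the barrier in the gas phase, left as it is, lies 0.7 kcal/mol from the value computed in the conductor-like model of toluene. This step's gas-phase barrier is better taken from ωB97M-V/def2-TZVP, which on the same geometries gives 28.3 kcal/mol.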